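Start with what is drawn. The reactant `C[O:7][CH2:3][NH:9][CH:8](C)C` has a methoxy group on the methylene carbon C3, and C3 is bonded to the nitrogen N9, which carries one hydrogen of its own. On the other side of N9 sits C8, the central carbon of an isopropyl group, with two methyl groups and the hydrogen H8. The products are `C[C-:8](C)[NH+:9]=[CH2:3]`, drawn with a negative charge on C8 and a positive charge on N9, and methanol, `C[OH:7]`. To get there, C3-O7 breaks, C8-H8 breaks and O7-H8 forms. The atoms H8, C8, N9, C3 and O7 make up a ring of five at the transition state, so the oxygen that leaves C3 picks up the hydrogen from C8 within the same molecule.

What would one expect from these structures alone? The forecaster reasoned that the lone pair on nitrogen could push the methoxy group off C3. It thought that the oxygen would have to turn basic and the nitrogen positive before the hydrogen on C8 became acidic enough to move, so the carbon-oxygen cleavage was expected to come ahead of the hydrogen transfer. The forecaster pictured a single saddle point, but it expected the path to run in two stages, the heavy-atom cleavage and then the hydrogen shift. The forecaster judged the charged product and methanol to be a much less stable pair than the reactant, so it expected a late transition state. It also argued, on the mistaken premise that the hydrogen leaves an unactivated tertiary carbon, that the barrier should be large for an elimination; in fact C8 is α to the nitrogen and is activated as that nitrogen turns positive.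

Now to the path itself, with two conventions. On energies, unless something else is named, an energy here is an electronic energy at B3LYP-D3(BJ)/def2-SVP in the gas phase, and a barrier is counted from the minimum at the reactant end of the path. On bonding, bond orders are Wiberg bond orders in the IAO basis.

The place to look near the reactant end is the carbon-oxygen bond next to the two bonds of H8: at 24% of the stretch of the path in which the bonds change the electronic energy at B3LYP-D3(BJ)/def2-SVP in the gas phase is 41.6 kcal/mol above the minimum at the reactant end of the path, with O7-H8 at 1.88 Å (bond order 0.05), C8-H8 at 1.10 Å (0.87), C3-O7 at 2.08 Å (0.55).

From here the question is how the hydrogen moves. For its two bonds the calculation gives a plain answer: along the path C8-H8 and O7-H8 change together. On the sequence of cleavage and transfer: the blind forecast that C3-O7 would change before C8-H8 along the path holds: along the path C3-O7 changes before C8-H8. On the shape of the path: the forecast that the path would run in two stages does not hold: along the path the bonds change in one stage.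

How high is the top? The calculation gives a 61.3 kcal/mol barrier in electronic energy above the minimum at the reactant end of the path at B3LYP-D3(BJ)/def2-SVP in the gas phase. A single-point energy on the same geometries gives a 67.7 kcal/mol barrier in electronic energy above the minimum at the reactant end of the path at ωB97M-V/def2-TZVP//B3LYP-D3(BJ)/def2-SVP in the gas phase. On the height: the blind forecast of 58.0 kcal/mol for the barrier in electronic energy above the minimum at the reactant end of the path at B3LYP-D3(BJ)/def2-SVP in the gas phase came out 3.3 kcal/mol too low. On the position of the saddle point: the blind forecast that the transition state would be late does not hold: judged by how far the bond changes have come, the transition state is central.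

What remains is the product end, where methanol has its new bond to H8 and the oxygen stands away from C3: at 98% of the stretch of the path in which the bonds change the electronic energy at B3LYP-D3(BJ)/def2-SVP in the gas phase is 40.0 kcal/mol above the minimum at the reactant end of the path, with O7-H8 at 0.98 Å (bond order 0.80), C8-H8 at 2.02 Å (0.06), C3-O7 at 3.07 Å (0.01).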